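`CC(=O)N(C)[C:5]1=[C:1](C(F)(F)F)[N:9](C)[C:2](=[O:8])[C:4]1=O>>CC(=O)N(C)[C:5](/[C:1](C(F)(F)F)=[N:9]/C)=[C:4]=O.[C-:2]#[O+:8]`

`C[Si](C)(C)[C:5]1=[C:1](C(F)(F)F)[N:9](C)[C:2](=[O:8])[C:4]1=O>>C[Si](C)(C)[C:5](=[C:4]=O)/[C:1](C(F)(F)F)=[N:9]/C.[C-:2]#[O+:8]`

As drawn, from left to right, either reaction is a loss of carbon monoxide from a pyrrole-2,3-dione to an imidoylketene.

One change between the two: the group on C5. The acetyl(methyl)amino member has an acetyl(methyl)amino group there, attached through its nitrogen; the trimethylsilyl member has a trimethylsilyl group, attached through silicon. The rest of the two drawings is identical.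

Each reactant is a five-membered ring of one nitrogen and four carbons, with two neighbouring carbonyl groups. Going round the ring: N9 carries a methyl group and is bonded to C2, the carbonyl carbon with O8. C2 is bonded to C4, the second carbonyl carbon. C4 is bonded to C5, C5 is double-bonded to C1, and C1, which carries a trifluoromethyl group, closes the ring back to N9.

Two bonds break, N9-C2 and C2-C4, and no new bond forms between separate atoms. That frees C2 with O8 as carbon monoxide and opens the ring. N9-C1 rises to a double bond, C4-C5 rises to a double bond, C2-O8 rises to a triple bond, and C5-C1 drops to a single bond.

Worth keeping straight: C5 is in neither breaking bond, but it is directly next to C4, one end of C2-C4, and its own two ring bonds change order. The varied group stays on C5 in the open-chain imidoylketene, the product alongside carbon monoxide.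

The kind of energy and the medium stay the same throughout: electronic energy, in the gas phase; two barriers that lie 1.0 kcal/mol or less apart count as too close to call; a barrier means, for both members, the height above the reactant at its lowest located minimum; each structure is the one optimised at B3LYP-D3(BJ)/def2-SVP, whatever the level of its energy.

The acetyl(methyl)amino member's barrier stands at 50.5 kcal/mol and the trimethylsilyl member's at 46.6 kcal/mol at B3LYP/def2-SVP; the gap is 3.9 kcal/mol, and the lower barrier is the trimethylsilyl member's.

For the acetyl(methyl)amino member the barrier at B3LYP-D3(BJ)/def2-SVP is 49.8 kcal/mol, for the trimethylsilyl member it is 45.8 kcal/mol: the trimethylsilyl member has the lower barrier, by 4.0 kcal/mol.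

The barriers move by -0.7 kcal/mol for the acetyl(methyl)amino member and by -0.8 kcal/mol for the trimethylsilyl member between B3LYP/def2-SVP and B3LYP-D3(BJ)/def2-SVP; the gap between the two, counted as the trimethylsilyl member's barrier less the acetyl(methyl)amino member's, changes from -3.9 kcal/mol to -4.0 kcal/mol, by 0.1 kcal/mol.

With 202 pairs of 139 reactions of this class counted, a barrier's move has a median size of 0.6 kcal/mol, a gap's move one of 0.2 kcal/mol, and eight of ten gaps move by no more than 0.3 kcal/mol; of the 143 pairs whose gap is called at B3LYP/def2-SVP, the order at B3LYP-D3(BJ)/def2-SVP is the same in 136, the reverse in none and too close to call in 7; this pair is among those counted.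

As for a further pair of this class, the gap at B3LYP-D3(BJ)/def2-SVP is usually found within 0.3 kcal/mol of the gap at B3LYP/def2-SVP; the barriers themselves move at least twice as far: 0.6 kcal/mol in the median against 0.2 kcal/mol; how true either level is lies outside these numbers.

Worked on this pair: a move of 0.1 kcal/mol, within the allowance of 0.3 kcal/mol; the pair's order holds: the trimethylsilyl member has the lower barrier at B3LYP/def2-SVP and at B3LYP-D3(BJ)/def2-SVP.

How often such an estimate holds was counted on some computed cases of the class; for further cases it may hold less often.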